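Student: What changes in this selenoxide when it rearranges, and what does that tell me about a further step of its class?

Tutor: Start with the groups as drawn in `CC(=O)[C:8](=[CH2:1])[CH2:6][Se@@:7](C)=[O:5]>>CC(=O)[C:8]([CH2:1][O:5][Se:7]C)=[CH2:6]`: Se7 carries a methyl group and the doubly bonded O5, and C8 carries an acetyl group. The step drawn here, read from left to right, is a [2,3]-sigmatropic rearrangement of an allylic sulfoxide or selenoxide (the Mislow-Evans type). On the left stands the selenoxide `[CH2:1]=[C:8]([CH2:6][Se@@:7](C)=[O:5])C(C)=O`, where the methylene C6 joins Se7 to C8, and C8 is doubly bonded to the methylene end C1. On the right stands `[CH2:6]=[C:8]([CH2:1][O:5][Se:7]C)C(C)=O`, in which O5 links C1 to Se7. C1-O5 forms and C6-Se7 breaks. C8-C6 rises to a double bond, C1-C8 drops to a single bond, and Se7-O5 drops to a single bond. Se7 is drawn as a stereocentre on the left, and on the right it has two neighbours, O5 and the methyl carbon. The transition state has a ring of five atoms: C1, C8, C6, Se7 and O5.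

All energies are electronic energies in the gas phase; reaction energies are differences between the reactant and the product, each at its lowest located minimum; the geometries come from B3LYP-D3(BJ)/def2-SVP and stay the same at both levels. The reaction energy of this step is -16.9 kcal/mol at B3LYP-D3(BJ)/def2-SVP, -10.7 kcal/mol at B3LYP-D3(BJ)/def2-TZVP, a shift of +6.2 kcal/mol. Over 139 counted steps of this class, the median shift is +11.6 kcal/mol and eight of ten fall between +6.5 kcal/mol and +13.0 kcal/mol; this step, one of those counted, lies under that span. With a further step of this class in hand, add 11.6 kcal/mol to the value at B3LYP-D3(BJ)/def2-SVP, and the result estimates that step's reaction energy at B3LYP-D3(BJ)/def2-TZVP, with a margin of 5.1 kcal/mol (how far that span reaches from its median); the margin tells how well the one level can stand in for the other in this class, not how accurate either is. For this step the rule yields -16.9 kcal/mol plus 11.6 kcal/mol, that is -5.3 kcal/mol; the calculation at B3LYP-D3(BJ)/def2-TZVP has -10.7 kcal/mol, a gap of 5.4 kcal/mol, outside the margin.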